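`CC(=O)OC[C:11]1=[CH:7][CH2:10][CH2:5][CH:3]=[C:9]1C.[CH:4]#[CH:8]`

Start with what is on the ring. The substrate has a six-membered carbon ring with two substituents on neighbouring carbons: an acetate ester on a methylene arm, and a methyl group. The ester arm stands on C11 and the methyl group on C9. C11 is double-bonded to C7, and C9 is double-bonded to C3, so both double bonds of the ring carry one of the substituents at one end. C7 and C3 bear only a hydrogen. That leaves C10 and C5, the two neighbouring saturated ring carbons. Neither substituent stands on them, and the hydrogens that matter are H10 on C10 and H5 on C5. The partner is the bare alkyne, with C4 and C8 joined by a triple bond and nothing on them but hydrogen.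

The reaction as drawn is `CC(=O)OC[C:11]1=[CH:7][CH2:10][CH2:5][CH:3]=[C:9]1C.[CH:4]#[CH:8]>>CC(=O)OC[c:11]1[cH:7][cH:10][cH:5][cH:3][c:9]1C.[CH2:4]=[CH2:8]`.

The step drawn here, read from left to right, is a transfer of two hydrogens from a cyclohexadiene to an alkyne, drawn as one step.

Reading the two sides against each other, H10 moves from C10 to C4 and H5 moves from C5 to C8. So H10-C10 and C5-H5 break, while H10-C4 and H5-C8 form. The ring comes out as a benzene ring, still with its ester arm and its methyl group on neighbouring carbons, and the alkyne comes out as ethene.

For the numbers that come next, unless something else is named, an energy here is an electronic energy at B3LYP-D3(BJ)/def2-SVP in the gas phase and a barrier is counted from the complex of the two partners. Throughout, bond orders are Wiberg bond orders in the IAO basis.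

Now walk the path from the reactant end, keeping an eye on H10 and H5 and on the carbons C10, C5, C4 and C8. 26% of the way along the stretch of the path in which the bonds change, the electronic energy at B3LYP-D3(BJ)/def2-SVP in the gas phase lies 20.4 kcal/mol above the complex of the two partners; H10-C4 measures 1.76 Å (bond order 0.10), H5-C8 measures 1.76 Å (0.10), H10-C10 measures 1.12 Å (0.83), C5-H5 measures 1.12 Å (0.83).

Where does the transition state lie? The transition state lies at 49% of the stretch of the path in which the bonds change. The climb to that point comes out as a barrier of 27.3 kcal/mol above the complex of the two partners, in electronic energy at B3LYP-D3(BJ)/def2-SVP in the gas phase. A second method puts it at a barrier of 37.3 kcal/mol above the complex of the two partners, in electronic energy at ωB97M-V/def2-TZVP//B3LYP-D3(BJ)/def2-SVP in the gas phase.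

Do the bonds change together or one after the other? Along the path H10-C4 and H5-C8 change together, and along the path C5-H5 and H10-C10 change together. At the transition state, H10-C4, H5-C8, H10-C10 and C5-H5 are about equally far along.

And how far have the four bonds moved at that saddle point? At the transition state the four forming and breaking bonds stand, on average, at 34% of their change in bond order; under 40% counts as early and over 60% as late, so it is early; the per cent of the stretch measures something else, the place on the way.

On the far side, look again at H10 and H5, now with C4 and C8 as their new neighbours. 100% of the way along the stretch of the path in which the bonds change, the electronic energy at B3LYP-D3(BJ)/def2-SVP in the gas phase lies 33.5 kcal/mol below the complex of the two partners; H10-C4 measures 1.08 Å (bond order 0.90), H5-C8 measures 1.08 Å (0.90), H10-C10 measures 1.87 Å (0.05), C5-H5 measures 1.86 Å (0.05).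

The path goes on beyond the point at 100% of that stretch: the energy there is still 21.2 kcal/mol above the minimum at the product end of the path.

The calculation finds a -54.7 kcal/mol reaction energy between the minima at the two ends of the path, in electronic energy at B3LYP-D3(BJ)/def2-SVP in the gas phase.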